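A: The forecaster could see the structures, the bonds that change, the level and the medium, and it could see no number of the calculation. This is what lay before it: `Cc1[c:6]([cH:10][c:3]([c:5]2c1C[C@@H](O[C@H]2OCC)C)OC)[O:1][CH2:9][CH:2]=[CH2:8]>>[C:6]1(=[O:1])C(C)=C2C[C@H](C)O[C@@H](OCC)[C:5]2=[C:3](OC)[C@H:10]1[CH2:8][CH:2]=[CH2:9]`.

B: Read it for me. What is bonded to what?

A: In the reactant O1 is bonded to the ring carbon C6 and carries the allyl group through C9, with C2 in the middle and C8 at the terminal end. C10 is the ring carbon with a hydrogen, between C6 and C3, and C3 bears a methoxy group. In the product C8 is bonded to C10, which keeps its hydrogen, and O1 is a carbonyl oxygen on C6. What happens here is a Claisen rearrangement of an allyl aryl ether.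

B: Which bonds change as drawn?

A: C9-O1 breaks and C8-C10 forms. O1-C6 rises to a double bond, C2-C9 becomes double and C3-C5 becomes a double bond. C6-C10 drops to a single bond, C10-C3 becomes a single bond and C8-C2 falls to a single bond.

B: What would the forecaster make of the height of the climb?

A: The forecaster reasoned that the ring gives up its aromatic stabilization in this step. It expected that loss to make the step costly.

B: Would the substituents on the ring change that?

A: The forecaster thought the methoxy group on C3 would raise the electron density at C10. It expected a polarized transition state to gain from that group too. The forecaster assumed the methyl group beside C6 would twist the allyloxy group toward the reactive orientation. These effects should lower the barrier only slightly. The neighbouring methoxy group should take back part of the gain.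

B: And the two bonds at the transition state?

A: The forecaster pictured a transition state with bond breaking ahead of bond formation. It expected C9-O1 to be clearly stretched beyond its length in the reactant. The forming C8-C10 bond should be the longer of the two. The forecaster reasoned that C10 would resist pyramidalizing until late.

B: What do the numbers rest on?

A: Both geometries and energies were taken from OrbMol v2, a neural network potential. Throughout, gas-phase electronic energy is meant, measured from the minimum on the reactant side. The barrier comes from one starting conformer.

B: How large is the barrier?

A: The calculation gives a 36.0 kcal/mol barrier. The blind forecast of 36.0 kcal/mol for the barrier turned out right to the printed digit.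

B: And the product against the reactant?

A: The step comes with a reaction energy of 6.6 kcal/mol, from start to end of the path.

B: What do you use to describe the bonds at the saddle point?

A: GFN2-xTB gave the Wiberg bond orders. Within the ring the calculation yields C6-C10 with a bond order of 1.19 at the transition state, C10-C3 with a bond order of 1.22 and C3-C5 with a bond order of 1.45. Outside the ring stands O1-C6 with a bond order of 1.40. The allyl unit carries C2-C9 with a bond order of 1.47 and C8-C2 with a bond order of 1.46. The two bonds that break and form appear as C9-O1 with a bond order of 0.35 and C8-C10 with a bond order of 0.37.

B: And the lengths? Begin with the bond that breaks.

A: The optimised structures have C9-O1 of length 1.43 Å at the reactant end and C9-O1 measuring 2.03 Å in the transition structure. The guess of 2.14 Å for C9-O1 came out 0.11 Å too long.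

B: The bond that forms?

A: Here the computation returns C8-C10 of length 1.56 Å at the product end and C8-C10 measuring 2.14 Å in the transition state. The forecast of 2.30 Å for C8-C10 lay 0.16 Å too long. The potential approximates ωB97M-V with def2-TZVPD. The energy of the saddle point was lowered by three tenths of a kcal/mol, to match DFT on similar steps.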